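A forecaster working blind had the drawn structures, the bonds that change, the level and the medium, and it had none of the numbers of the calculation. The reaction as drawn is `C[N+:8](=[CH2:1])[N-:6]C(=O)C(F)(F)F.Brc1ccc([C:9]#[CH:5])cc1>>C[N:8]1[CH2:1][C:9](c2ccc(Br)cc2)=[CH:5][N:6]1C(=O)C(F)(F)F`. As drawn, from left to right, this step is a 1,3-dipolar cycloaddition of an azomethine imine to an alkyne. Partner A is `[CH2:1]=[N+:8](C)[N-:6]C(=O)C(F)(F)F`, which bears C1, N6 and N8, and partner B is `[CH:5]#[C:9]c1ccc(Br)cc1`, which bears C5 and C9. In partner A, the methylene carbon C1 is doubly bonded to N8, which bears a methyl group and the formal positive charge. N8 is also bonded to N6, which bears the formal negative charge and the trifluoroacetyl group. In partner B, C9 bears the bromophenyl ring and C5 bears a hydrogen. Two bonds form, C1-C9 and N6-C5. The C9-C5 triple bond becomes the ring double bond, and C1-N8 drops to a single bond. The drawn product holds a five-membered ring with two adjacent nitrogen atoms.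

The forecaster reasoned that the trifluoroacetyl group would pull electron density out of N6 and leave it a weak nucleophile. C1 was thought to be the electrophilic end of the dipole. The forecaster argued that C9 would hold partial positive character best because the aryl ring would delocalize it. The C1-C9 distance should therefore be the shorter of the two forming bonds at the transition state, and N6-C5 should be the longer. The forecaster reasoned that the acyl group would stabilize the dipole and raise the barrier. It reasoned that the alkyne would be a good dipolarophile and that the ring closure would release much energy. The transition state should then be early, with long forming bonds.

Energies are given in electronic energy at ωB97M-V/def2-TZVP//B3LYP-D3(BJ)/def2-SVP in the gas phase and a barrier is counted from the separated molecules, unless something else is named. The climb to the saddle point first comes out as a barrier that comes to 7.4 kcal/mol in electronic energy above the separated molecules at B3LYP-D3(BJ)/def2-SVP in the gas phase. The same saddle point also carries a barrier that comes to 11.6 kcal/mol in electronic energy above the separated molecules at ωB97M-V/def2-TZVP//B3LYP-D3(BJ)/def2-SVP in the gas phase. The blind forecast of 18.0 kcal/mol for the barrier in electronic energy above the separated molecules at ωB97M-V/def2-TZVP//B3LYP-D3(BJ)/def2-SVP in the gas phase lies 6.4 kcal/mol over the calculated value. The step as drawn comes with a -58.5 kcal/mol reaction energy in electronic energy between the separate, relaxed molecules of the two sides at ωB97M-V/def2-TZVP//B3LYP-D3(BJ)/def2-SVP in the gas phase. Turning to what the deformation of the partners costs, the electronic distortion energy of partner A at B3LYP-D3(BJ)/def2-SVP in the gas phase, 15.7 kcal/mol, is larger than that of partner B, 11.2 kcal/mol. Against this stands an electronic interaction energy of -19.4 kcal/mol between the two distorted partners at the transition state at B3LYP-D3(BJ)/def2-SVP in the gas phase.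

The geometry of the saddle point comes next. The optimised structure has C1-C9 at 2.17 Å at the transition state. The forecast of 2.20 Å for C1-C9 is 0.03 Å longer than the calculated value and counts as a hit. The nitrogen end of the closing ring shows N6-C5 at 2.29 Å. The forecast of 2.48 Å for N6-C5 is 0.19 Å longer than the calculated value. For scale, the computed path ends with C1-C9 at 1.52 Å at the product end of the path and N6-C5 at 1.40 Å.

How far have the bonds come? The charges are IAO charges and the bond orders are of Wiberg's kind, in the IAO basis, at B3LYP-D3(BJ)/def2-SVP. The new bonds appear with C1-C9 with a bond order of 0.34 at the transition state and N6-C5 with a bond order of 0.25. Beside them stand C1-N8 with a bond order of 1.40 and C9-C5 with a bond order of 2.45. C1-C9 stands at 34% of its change in bond order, and N6-C5 stands at 23% of its change in bond order. On average the two forming bonds stand at 29% of their change in bond order, with a synchronicity of 0.81 at the transition state. The blind forecast that the transition state would be early holds: this is an early transition state.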